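`CC(C)O/[CH:8]=[CH:7]\[CH2:9][O:5][C:2]#[N:6]>>CC(C)O[C@@H:8]([CH:7]=[CH2:9])[N:6]=[C:2]=[O:5]`

`COC(=O)c1ccc(/[CH:8]=[CH:7]\[CH2:9][O:5][C:2]#[N:6])cc1>>COC(=O)c1ccc([C@@H:8]([CH:7]=[CH2:9])[N:6]=[C:2]=[O:5])cc1`

Each of the two reactions drawn here, read from left to right, is a [3,3]-sigmatropic rearrangement of an allylic cyanate or thiocyanate to an isocyanate or isothiocyanate.

Same in both: the reacting core. In the isopropoxy member and the 4-(methoxycarbonyl)phenyl member alike, three carbons run C8, C7, C9, with a double bond between C8 and C7. C9 is a methylene carbon carrying O5, O5 is singly bonded to C2, and C2 is triple-bonded to N6. Each reactant is an allylic cyanate. In both reactions, N6-C8 forms and O5-C9 breaks. Also within the core, C7-C8 drops to a single bond, C9-C7 rises to a double bond, C2-O5 rises to a double bond, and N6-C2 drops from a triple to a double bond. At the transition state the reacting atoms form a ring of six atoms: C8, C7, C9, O5, C2 and N6.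

The one changed group sits on C8, an atom that gains a bond. In the isopropoxy member, C8 carries an isopropyl group through an ether oxygen. In the 4-(methoxycarbonyl)phenyl member, C8 is bonded directly to a carbon of a benzene ring, and that ring has a methyl ester para to C8.

Each product is an allylic isocyanate, with double bonds on both sides of C2 and a terminal vinyl group made of C7 and C9. C8 becomes a stereocentre, drawn with one configuration, and keeps the varied group.

Every barrier below is computed at B3LYP-D3(BJ)/def2-SVP in the gas phase; at 1.0 kcal/mol or less a gap counts as too close to call; one set of geometries, from B3LYP-D3(BJ)/def2-SVP, serves both kinds of energy, and the harmonic frequencies come from there too; both members' barriers are counted from the reactant at its lowest located minimum; the zero-point-corrected energy is the electronic energy plus the zero-point energy of the harmonic vibrations.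

The isopropoxy member's barrier stands at 9.3 kcal/mol and the 4-(methoxycarbonyl)phenyl member's at 14.8 kcal/mol in electronic energy, a gap of 5.5 kcal/mol with the isopropoxy member as the lower.

In the zero-point-corrected energy one finds a barrier of 8.1 kcal/mol for the isopropoxy member and of 13.3 kcal/mol for the 4-(methoxycarbonyl)phenyl member; the gap is 5.2 kcal/mol, and the lower barrier is the isopropoxy member's.

The isopropoxy member's barrier moves by -1.2 kcal/mol from electronic energy to the zero-point-corrected energy, the 4-(methoxycarbonyl)phenyl member's by -1.5 kcal/mol; the gap between the two, counted as the 4-(methoxycarbonyl)phenyl member's barrier less the isopropoxy member's, changes from +5.5 kcal/mol to +5.2 kcal/mol, by 0.3 kcal/mol.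

Taking the counted pairs of the class together, 206 pairs of 148 reactions, the median size of a barrier's move is 1.1 kcal/mol, that of a gap's move 0.2 kcal/mol; 0.3 kcal/mol or less holds for eight of ten gaps; of the 141 pairs whose gap is called in electronic energy, the order is kept in the zero-point-corrected energy by 138, turned round by none and too close to call for 3; this pair is one of those counted.

Should a further pair of this class come up, take the gap in electronic energy as the estimate of the gap in the zero-point-corrected energy, usually to within 0.3 kcal/mol; a barrier by itself moves by 1.1 kcal/mol in the median, at least twice as far as a gap (0.2 kcal/mol); these numbers are on the change of the kind of energy alone, not on how true the harmonic treatment is.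

The gap of this pair moves by 0.3 kcal/mol, which lies within the 0.3 kcal/mol of eight in ten; and the order stands: the lower barrier is the isopropoxy member's in electronic energy and in the zero-point-corrected energy.

How often such an estimate holds was counted on some computed cases of the class; for further cases it may hold less often.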